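Which groups sit at the reacting atoms? In the nitrile sulfide `CC(=O)[C:1]#[N+:3][S-:6]`, C1 carries an acetyl group and is triple-bonded to N3. N3 bears a formal positive charge and is bonded to S6, which bears a formal negative charge. In cyclobutanone `C1C[C:9](=[O:8])C1`, the carbonyl carbon C9 stands in a four-membered ring with a methylene group on each side, and O8 is its double-bonded oxygen.

What step joins these two molecules? As drawn, it is `CC(=O)[C:1]#[N+:3][S-:6].C1C[C:9](=[O:8])C1>>CC(=O)[C:1]1=[N:3][S:6][O:8][C:9]12CCC2`.

The step drawn here, read from left to right, is a 1,3-dipolar cycloaddition of a nitrile sulfide to a carbonyl group.

This way round is one of two ways in which these two partners could add; calculation alone does not settle which way such partners take in an experiment.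

Which bonds are new on the product side? C1-C9 forms, joining the acetyl-bearing carbon of the nitrile sulfide to the carbonyl carbon. S6-O8 forms, joining the sulfur end to the carbonyl oxygen.

Which bonds are gone? None breaks outright as drawn. C1-N3 drops to a double bond, and C9-O8 drops to a single bond.

What molecule stands on the right? It is `CC(=O)[C:1]1=[N:3][S:6][O:8][C:9]12CCC2`, a neutral spiro compound with no formal charges. Its five-membered ring runs through C1, N3, S6, O8 and C9, and C9 is the atom it shares with the four-membered carbocycle.

Each reaction energy is taken between the separate, relaxed molecules of the two sides; only the level of the energy changes: the geometries are those of B3LYP-D3(BJ)/def2-SVP; electronic energies in the gas phase are used throughout.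

At B3LYP-D3(BJ)/def2-SVP this step's reaction energy is -19.1 kcal/mol; at B3LYP-D3(BJ)/def2-TZVP it is -18.9 kcal/mol; that is a shift of +0.2 kcal/mol.

Among the 63 steps counted for this class, the same change of level shifts the reaction energy by +2.9 kcal/mol in the median, by +2.2 kcal/mol to +3.5 kcal/mol in eight of ten; this step, not one of those counted, lies under that span.

For a further step in this class, the estimate of the reaction energy at B3LYP-D3(BJ)/def2-TZVP is the value at B3LYP-D3(BJ)/def2-SVP plus 2.9 kcal/mol, give or take 0.7 kcal/mol, that span's farthest reach from its median; what the margin covers is the shift's spread among the counted steps, not the error of either level.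

This step by the rule: -19.1 kcal/mol plus 2.9 kcal/mol comes to -16.2 kcal/mol, where B3LYP-D3(BJ)/def2-TZVP gives -18.9 kcal/mol; 2.7 kcal/mol apart, outside the margin. For steps of this kind the more reliable ωB97M-V/def2-TZVP puts the reaction energy about 11 kcal/mol lower than B3LYP-D3(BJ)/def2-TZVP does, which would make it about -30 kcal/mol for this step.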